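Notes to self on `C=[C:9](O)[O:3][CH2:2][NH:7]C(N)=O>>[O:3]=[CH2:2].C=[C:9](O)[NH:7]C(N)=O`. The forecaster pictured the step as a shift of the urea nitrogen from the methylene carbon over to the carbon that carries the hydroxyl group. It reasoned that the methylene carbon and its oxygen would leave as one small carbonyl fragment in the same move.

What can be read off the drawing: the reactant is `C=[C:9](O)[O:3][CH2:2][NH:7]C(N)=O`. N7 is bonded to C2, C2 to O3, and O3 to C9. N7-C9 forms. C9-O3 breaks, and C2-N7 breaks. The products are `C=O` and `C=C(O)NC(N)=O`. The reacting atoms form a ring of four atoms at the transition state.

On the cost, the forecaster reasoned that a four-centre rearrangement would be expensive, since the orbitals should be poorly aligned in so small a ring. It thought the urea nitrogen would be a weak nucleophile, because its lone pair should be spread into the neighbouring carbonyl group. The forecaster argued that the oxygen substituents on C9 would make that carbon somewhat electrophilic, and that the hydroxyl group could steady positive character there as O3 departs. It expected the overall change to be close to thermoneutral. Weighing these, the forecaster concluded that the barrier should be high.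

On the geometry, the forecaster assumed that bond making and bond breaking would keep pace in a shift of this kind. It expected C2-N7 to be stretched a good way at the saddle point, and it expected N7-C9 to be about as advanced. The forecaster inferred that the transition state should sit in the middle of the path.

Now the calculation, geometry to begin with. In the reactant the optimised structure has a C2-N7 distance of 1.42 Å at the reactant end of the path and a C9-O3 distance of 1.37 Å. For the new bond, the saddle point shows an N7-C9 distance of 1.90 Å at the transition state. On that length, the forecast of 1.85 Å for N7-C9 came out 0.05 Å too short, which counts as a hit. At the far end this contact settles to an N7-C9 distance of 1.41 Å at the product end of the path. The bond from the nitrogen to the methylene carbon comes next, and the computed structure has a C2-N7 distance of 1.49 Å at the transition state. The forecast of 1.95 Å for C2-N7 came out 0.46 Å too long. The remaining breaking bond appears with a C9-O3 distance of 1.92 Å.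

Lengths alone do not say how much bonding is left, so a convention for later: by bond order is meant the Wiberg bond order in the IAO basis, by charge the IAO charge, at B3LYP-D3(BJ)/def2-SVP. The saddle point has N7-C9 with a bond order of 0.47 at the transition state and C2-N7 with a bond order of 0.91. Side by side, the bond order of C9-O3 at the transition state, 0.39, is smaller than that of C2-N7, 0.91. The bond that ends up as the carbonyl of the small fragment appears as C2-O3 with a bond order of 1.08 at the transition state. Counted as progress, N7-C9 stands at 45% of its change in bond order, C9-O3 stands at 61% of its change in bond order, and C2-N7 stands at 14% of its change in bond order. N7-C9 is thus further along than C2-N7, against the forecast that the two would be about equally advanced. For the sequence, along the path N7-C9 changes before C2-N7, and along the path C2-N7 lags behind C9-O3. Still, along the path the bonds change in one stage. The calculation also returns a synchronicity of 0.68 at the transition state.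

Charges, reactant beside saddle point. O3 carries a charge of -0.40 e on O3 at the reactant end of the path and then a charge of -0.60 e on O3 at the transition state. N7 carries a charge of -0.37 e on N7 at the reactant end of the path and then a charge of -0.26 e on N7 at the transition state.

Where on the path does the saddle point lie? Overall, the three forming and breaking bonds have made 40% of their change in bond order on average. As to position, the blind forecast that the transition state would be central holds: this is a central transition state.

Energies come at the end, with the convention written down once: barriers are counted from the minimum at the reactant end of the path; unless something else is named they are given in electronic energy, in the gas phase, at ωB97M-V/def2-TZVP//B3LYP-D3(BJ)/def2-SVP. Between the two ends the calculation finds a 7.8 kcal/mol reaction energy in electronic energy between the minima at the two ends of the path at ωB97M-V/def2-TZVP//B3LYP-D3(BJ)/def2-SVP in the gas phase. At this level, and between these minima, the step is more uphill than the nearly thermoneutral change that the forecaster expected. The climb to the four-membered saddle point is a barrier in electronic energy above the minimum at the reactant end of the path at ωB97M-V/def2-TZVP//B3LYP-D3(BJ)/def2-SVP in the gas phase that comes to 64.0 kcal/mol. For the height, the blind forecast of 45.0 kcal/mol for the barrier in electronic energy above the minimum at the reactant end of the path at ωB97M-V/def2-TZVP//B3LYP-D3(BJ)/def2-SVP in the gas phase came out 19.0 kcal/mol too low.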